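`CC[C@@:8]1(c2cc(F)cc(F)c2)[CH2:1][C:6](=O)[O:9]1>>CC[C:8](c1cc(F)cc(F)c1)=[CH2:1].O=[C:6]=[O:9]`

`CC[C@@:8]1(c2ccco2)[CH2:1][C:6](=O)[O:9]1>>CC[C:8](c1ccco1)=[CH2:1].O=[C:6]=[O:9]`

Each of the two reactions drawn here, read from left to right, is a loss of carbon dioxide from a beta-lactone ([2+2] cycloreversion to an alkene).

One group separates the two structures: the substituent on C8. In the 3,5-difluorophenyl member it is a benzene ring bearing fluorine at both positions meta to the point of attachment. In the 2-furyl member it is a furan ring, joined through the carbon adjacent to the furan oxygen. Either ring is bonded directly to C8, an atom that loses a bond in the reaction, and neither ring contains a reacting atom.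

The rest of the drawing is common to both molecules. Each reactant is a four-membered lactone. Its ring runs from C8 through the methylene carbon C1 to the carbonyl carbon C6, and through the ring oxygen O9 back to C8. Besides C1 and O9, the stereocentre C8 carries an ethyl group and the varied ring.

Two bonds break in each reaction, C1-C6 and C8-O9, and these share no atom. C1-C8 rises to a double bond, and O9-C6 rises to a double bond. The ring thus separates into two products. C6, O9 and the carbonyl oxygen leave as carbon dioxide. The other product is an alkene with a methylene end at C1, and its second alkene carbon, C8, bears the ethyl group and the varied ring.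

The numbers compared are electronic energies in the gas phase; two barriers that lie 1.0 kcal/mol or less apart count as too close to call; for either member a barrier is the height above the reactant at its lowest located minimum; the energies at both levels rest on the geometries optimised at B3LYP-D3(BJ)/def2-SVP.

The 3,5-difluorophenyl member's barrier stands at 40.7 kcal/mol and the 2-furyl member's at 33.0 kcal/mol at M06-2X/def2-TZVP; the 2-furyl member's is the lower by 7.7 kcal/mol.

At ωB97M-V/def2-TZVP one finds a barrier of 40.2 kcal/mol for the 3,5-difluorophenyl member and of 33.3 kcal/mol for the 2-furyl member: the 2-furyl member has the lower barrier, by 6.9 kcal/mol.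

Going from M06-2X/def2-TZVP to ωB97M-V/def2-TZVP, the barrier of the 3,5-difluorophenyl member moves by -0.5 kcal/mol, that of the 2-furyl member by +0.3 kcal/mol; taken as the 2-furyl member's barrier less the 3,5-difluorophenyl member's, the gap is -7.7 kcal/mol at M06-2X/def2-TZVP and -6.9 kcal/mol at ωB97M-V/def2-TZVP, a move of 0.8 kcal/mol.

Taking the counted pairs of the class together, 196 pairs of 106 reactions, a single barrier moves by a median of 0.6 kcal/mol, the gap of a pair by a median of 0.3 kcal/mol, signs left aside; eight of ten gaps stay within 0.5 kcal/mol; counted over the 145 pairs whose gap is called at M06-2X/def2-TZVP: the same order at ωB97M-V/def2-TZVP in 139, the other order in none, too close to call in 6; this pair is one of those counted.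

As for a further pair of this class, the gap at M06-2X/def2-TZVP carries over to ωB97M-V/def2-TZVP as it is, within 0.5 kcal/mol in eight cases of ten; against a gap's 0.3 kcal/mol, a barrier's own median move is 0.6 kcal/mol: twice as much or more; these numbers are on the change of level alone, not on how true either level is.

With 0.8 kcal/mol, the move of this pair's gap lies beyond the allowance of 0.5 kcal/mol; the 2-furyl member has the lower barrier at M06-2X/def2-TZVP and at ωB97M-V/def2-TZVP alike: the order holds.

How often such an estimate holds was counted on some computed cases of the class; for further cases it may hold less often.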